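`C[C:6]#[N+:2][S-:7].C/[N:4]=[CH:8]/CC(F)(F)F>>C[C:6]1=[N:2][S:7][C@@H:8](CC(F)(F)F)[N:4]1C`

`C[C:6]#[N+:2][S-:7].C/[N:4]=[CH:8]/CC(F)F>>C[C:6]1=[N:2][S:7][C@@H:8](CC(F)F)[N:4]1C`

The pair shown is made of two reactions of a single class: each time, from left to right as drawn, a 1,3-dipolar cycloaddition of a nitrile sulfide to an imine.

The same nitrile sulfide stands on the left-hand side of the trifluoromethyl member and of the difluoromethyl member: a methyl group on C6, with C6, N2 and S7 in a row, N2 carrying the plus charge and S7 the minus charge. Its partner on that side is an imine in each case, with a methyl group on N4, a double bond N4-C8, and a hydrogen and a methylene carbon on C8. On the right-hand side of each member stands one molecule, built on a five-membered ring. Its ring atoms, read round, are C6, N2, S7, C8 and N4. Two bonds are new: C6-N4 forms and S7-C8 forms. Nothing drawn on the left is gone outright, but N4-C8 drops to a single bond, and C6-N2, a triple bond on the left, is a double bond on the right. The drawn charges are gone as well. The one changed group is the trifluoromethyl group in the one member and the difluoromethyl group in the other. It stands on the methylene carbon, and that carbon is bonded to C8: on both sides the group is one carbon removed from an atom whose bonds change.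

Lower means further towards the negative; at 1.0 kcal/mol or less apart, two reaction energies are too close to call; neither the level nor the medium changes: each number is a reaction energy at B3LYP-D3(BJ)/def2-SVP in the gas phase; right-hand side less left-hand side, taken between the separate, relaxed molecules of the two sides: that is either member's reaction energy; neither kind of energy has structures of its own: structures and harmonic frequencies are those of B3LYP-D3(BJ)/def2-SVP; the zero-point-corrected energy of a molecule is its electronic energy together with what its harmonic vibrations hold at absolute zero.

In electronic energy the trifluoromethyl member shows a reaction energy of -41.2 kcal/mol, the difluoromethyl member one of -44.1 kcal/mol; the difluoromethyl member's reaction energy is the lower of the two, by 2.9 kcal/mol.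

The trifluoromethyl member's reaction energy in the zero-point-corrected energy amounts to -37.1 kcal/mol, the difluoromethyl member's to -39.7 kcal/mol: the difluoromethyl member is lower in reaction energy by 2.6 kcal/mol.

The difference, the difluoromethyl member's reaction energy less the trifluoromethyl member's, is itself a reaction energy: that of a formal exchange, the difluoromethyl member's reaction run forwards and the trifluoromethyl member's run backwards.

The shifts from electronic energy to the zero-point-corrected energy are +4.1 kcal/mol (the trifluoromethyl member) and +4.4 kcal/mol (the difluoromethyl member); the difference was -2.9 kcal/mol and becomes -2.6 kcal/mol: a change of 0.3 kcal/mol.

From 58 reactions of this class 71 pairs were formed and counted: 0.6 kcal/mol is the median size of a difference's change, 4.0 kcal/mol that of a reaction energy's shift; in eight pairs out of ten the change is 1.0 kcal/mol or less; a lower member is named in electronic energy in 54 pairs; in the zero-point-corrected energy that member stays lower in 51, gives way in none, and the call is too close in 3; this pair was itself counted for the class.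

On a further pair from this class, take the difference as it stands in electronic energy and use that value in the zero-point-corrected energy: eight pairs out of ten stay within 1.0 kcal/mol; in 51 of the 54 ranked pairs the lower member stays the same; single reaction energies are shifted at least twice as much, 4.0 kcal/mol against 0.6 kcal/mol in the median; the counts compare one setting with the other and give no verdict on the harmonic treatment.

Carried over unchanged, this pair's difference would be off by 0.3 kcal/mol, within the 1.0 kcal/mol allowed; and the difluoromethyl member keeps the lower reaction energy from electronic energy to the zero-point-corrected energy.

How often such an estimate holds was counted on some computed cases of the class; for further cases it may hold less often.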